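`N(C1CC(C)(C)NC(C)(C1)C)C(=O)C(N(C[CH:7]=[CH2:3])c1[c:2]cc(cc1C(F)(F)F)Cl)=O`

What does it cost the aryl radical centre C2 to bond to C3, the terminal alkene carbon of the allyl group on the nitrogen that the same aromatic ring carries?

The step as drawn: `N(C1CC(C)(C)NC(C)(C1)C)C(=O)C(N(C[CH:7]=[CH2:3])c1[c:2]cc(cc1C(F)(F)F)Cl)=O>>C(N1c2c(C(F)(F)F)cc(c[c:2]2[CH2:3][CH:7]C1)Cl)(=O)C(NC1CC(C)(NC(C)(C)C1)C)=O`.

What happens here is an attack of an aryl radical on an allyl group that makes a six-membered ring.

Which bonds change? C3-C2 forms. C3-C7 becomes single, and in the product the radical centre is C7.

What sits around the reacting atoms? The ring carbon next to C2 bears the nitrogen, and the other ring carbon beside that one bears the trifluoromethyl group. Chlorine stands para to the nitrogen. The nitrogen also carries two adjacent carbonyl groups, the outer one part of an amide to a tetramethylpiperidine ring. C3 bears only hydrogens besides C7, and C7 bears one hydrogen and the methylene group on nitrogen.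

How far apart are C3 and C2 in the transition structure, and how long is C3-C7 there? The saddle point has C3-C2 of length 2.32 Å in the transition state and C3-C7 at 1.35 Å at the saddle. For the alkene bond, the comparison is C3-C7 at 1.32 Å at the start of the path.

And what do the two bonds look like in the new ring? The calculation places C3-C2 at 1.51 Å at the path's product end, beside C3-C7 measuring 1.49 Å in the path's last minimum.

How high, then, is the barrier? For the energies, barriers count from the path's first minimum, in gas-phase electronic energy.

OrbMol v2 (a neural network potential) yielded both geometries and energies.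

Closing the ring takes a 4.5 kcal/mol barrier. A single initial conformer lies behind the barrier.

Where does the step stand once the ring is closed? It comes with a -39.3 kcal/mol reaction energy, from the first minimum to the last. The potential imitates ωB97M-V/def2-TZVPD.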